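Look at the two molecules on the board before anything else. The first is `O=C1CC[N+:5](=[CH2:7])[N-:4]1`, a ring that holds two neighbouring nitrogens and a carbonyl group. What sits on the atoms that will react? N5 bears the formal plus charge and a double bond to C7, a bare methylene end. Right beside it, N4 bears the formal minus charge and is bonded to the ring carbonyl carbon. The second molecule is `CN(C)C(=O)C[C:8]#[CH:3]`, a terminal alkyne. C3 carries just its hydrogen, while C8 carries a methylene that leads on to the dimethylamide group.

Where is the fork? Two new bonds must form, and each alkyne carbon can go to either end of the ring molecule. Read the names of the paths literally: the substituted carbon, C8, ends up bonded to a carbon or to a nitrogen. On the substituted carbon at carbon path, C7-C8 forms and N4-C3 forms, as drawn in `O=C1CC[N+:5](=[CH2:7])[N-:4]1.CN(C)C(=O)C[C:8]#[CH:3]>>CN(C)C(=O)C[C:8]1=[CH:3][N:4]2C(=O)CC[N:5]2[CH2:7]1`. On the substituted carbon at nitrogen path, C7-C3 forms and N4-C8 forms, and the product is `CN(C)C(=O)C[C:8]1=[CH:3][CH2:7][N:5]2CCC(=O)[N:4]12`. On both paths C7-N5 drops to a single bond, and the C3-C8 triple bond drops to a double bond.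

What could one expect from the drawing alone? The forecaster reasoned that the acyl group on N4 would draw electron density from that end and leave C7 as the most reactive site of the ring molecule. The forecaster thought that the substituent on C8 would push the larger share of the filled pi orbital onto C3, which would then be the most nucleophilic and most exposed alkyne carbon. C7 with C3 should then be the strongest contact, and N4 should pair with C8. The forecaster argued that the substituent on C8 would be tolerated better at the longer contact to N4. The forecaster expected that the substituted carbon at nitrogen path would have the lower barrier. The forecaster judged that the gap would rest on a moderate electronic preference because the substituent should be a weak group with no conjugation to the alkyne.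

Now the calculation: unless something else is named, barriers are counted from the separated molecules and given in electronic energy, in the gas phase, at ωB97M-V/def2-TZVP//B3LYP-D3(BJ)/def2-SVP. The blind forecast that the substituted carbon at nitrogen path would have the lower barrier holds: the barrier in electronic energy above the separated molecules at ωB97M-V/def2-TZVP//B3LYP-D3(BJ)/def2-SVP in the gas phase on the substituted carbon at nitrogen path, 2.2 kcal/mol, is lower than that on the substituted carbon at carbon path, 8.1 kcal/mol. As for the size of the gap, the blind forecast of 2.0 kcal/mol for the gap by which the substituted carbon at nitrogen path would lie below the other, both barriers taken in electronic energy above the separated molecules at ωB97M-V/def2-TZVP//B3LYP-D3(BJ)/def2-SVP in the gas phase, came out 3.9 kcal/mol too small.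

Let us go to the saddle points themselves, and you need one definition for that. By bond order is meant the Wiberg bond order in the IAO basis, at B3LYP-D3(BJ)/def2-SVP. Take the substituted carbon at carbon path, whose optimised structure has 2.22 Å for C7-C8 and 2.19 Å for N4-C3 at the transition state of the substituted carbon at carbon path. How far have these two bonds come? C7-C8 has covered 33% of the way to its product bond order, and N4-C3 has covered 27% of the way to its product bond order.

Turn now to the substituted carbon at nitrogen path, where the saddle point shows 2.09 Å for C7-C3 and 2.41 Å for N4-C8 at the transition state of the substituted carbon at nitrogen path. Ask the same question of this pair. C7-C3 has covered 38% of the way to its product bond order, and N4-C8 has covered 20% of the way to its product bond order. Which of the two new bonds is in front here? At the transition state of the substituted carbon at nitrogen path, C7-C3 is further along than N4-C8. And where do the saddle points stand along their paths? The transition state is early in both paths.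

What about the two product sides? The reaction energy in electronic energy between the separate, relaxed molecules of the two sides at ωB97M-V/def2-TZVP//B3LYP-D3(BJ)/def2-SVP in the gas phase on the substituted carbon at nitrogen path, -62.3 kcal/mol, is lower than that on the substituted carbon at carbon path, -59.7 kcal/mol.

Now set the two saddle points side by side from their common zero. The barrier in electronic energy above the separated molecules at ωB97M-V/def2-TZVP//B3LYP-D3(BJ)/def2-SVP in the gas phase of the substituted carbon at nitrogen path lies 5.9 kcal/mol below that of the substituted carbon at carbon path, and the substituted carbon at nitrogen path is favoured over the substituted carbon at carbon path, of the paths computed.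

What do the two barriers come to at the level of the geometries? The barrier in electronic energy above the separated molecules at B3LYP-D3(BJ)/def2-SVP in the gas phase on the substituted carbon at carbon path, 3.6 kcal/mol, is higher than that on the substituted carbon at nitrogen path, -3.5 kcal/mol.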